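A: Read the groups off the drawn step: `C[C@H](OC(C)(C)C)[CH:2]=[O+:5][BH3-:8]>>C[C@H](OC(C)(C)C)[CH2:2][O:5][BH2:8]`. C2 carries one hydrogen and is double-bonded to O5, which bears a formal positive charge. O5 is joined to B8, which bears a formal negative charge and three hydrogens, H8 among them. The carbon next to C2 holds a methyl group and a tert-butoxy group.

B: Which bonds change?

A: H8-C2 forms and B8-H8 breaks, and C2-O5 drops to a single bond. As drawn, from left to right, this step is a hydride shift from boron to carbon in the Lewis adduct of a borane and a carbonyl compound.

B: What would one expect from the structures alone?

A: The forecaster reasoned that the positive oxygen should make C2 a good acceptor. It reasoned that the negative boron should make the hydride readily available. The forecaster pictured H8 bridging boron and carbon in a tight arrangement that would cost some energy. The forecaster thought that the ether oxygen should draw some electron density from C2 and ease the shift slightly. For the energy of the whole step, the forecaster reasoned that H8-C2 and an ordinary covalent boron-oxygen bond should replace B8-H8, the dative boron-oxygen bond and the carbon-oxygen pi bond. The forecaster expected a downhill step because the product would carry no formal charges.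

B: How high is the barrier, then?

A: First the convention: what follows is electronic energy at ωB97M-V/def2-TZVP on geometries from B3LYP-D3(BJ)/def2-SVP in the gas phase wherever nothing else is named, with each barrier counted from the reactant at its lowest located minimum. Counted that way, the calculation gives a barrier in electronic energy above the reactant at its lowest located minimum at ωB97M-V/def2-TZVP//B3LYP-D3(BJ)/def2-SVP in the gas phase that comes to 14.3 kcal/mol. The blind forecast of 12.0 kcal/mol for the barrier in electronic energy above the reactant at its lowest located minimum at ωB97M-V/def2-TZVP//B3LYP-D3(BJ)/def2-SVP in the gas phase was 2.3 kcal/mol too low.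

B: What other starting point is there?

A: The minimum at the reactant end of the path is a zero of its own, with a barrier in electronic energy above the minimum at the reactant end of the path at ωB97M-V/def2-TZVP//B3LYP-D3(BJ)/def2-SVP in the gas phase that comes to 14.0 kcal/mol.

B: What do other levels give on the same geometries?

A: The barrier in electronic energy above the reactant at its lowest located minimum in the gas phase, always with the saddle point and the minima on both sides as optimised at B3LYP-D3(BJ)/def2-SVP, comes to 15.4 kcal/mol at B3LYP-D3(BJ)/def2-SVP, 15.2 kcal/mol at B3LYP-D3(BJ)/6-31G(d), 14.6 kcal/mol at M06-2X/def2-TZVP, 14.6 kcal/mol at ωB97X-D/6-311+G(d,p) and 14.3 kcal/mol at ωB97M-V/def2-TZVP.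

B: And each shift against the level of the geometry itself?

A: Taking them in turn, going from B3LYP-D3(BJ)/def2-SVP to B3LYP-D3(BJ)/6-31G(d)//B3LYP-D3(BJ)/def2-SVP, in electronic energy in the gas phase, moves the barrier, counted from the reactant at its lowest located minimum, by 0.2 kcal/mol, which counts as about the same. Next, going from B3LYP-D3(BJ)/def2-SVP to M06-2X/def2-TZVP//B3LYP-D3(BJ)/def2-SVP, in electronic energy in the gas phase, moves the barrier, counted from the reactant at its lowest located minimum, by 0.8 kcal/mol, which counts as about the same. Then going from B3LYP-D3(BJ)/def2-SVP to ωB97X-D/6-311+G(d,p)//B3LYP-D3(BJ)/def2-SVP, in electronic energy in the gas phase, moves the barrier, counted from the reactant at its lowest located minimum, by 0.8 kcal/mol, which counts as about the same.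

B: What do the continuum solvent models do to it?

A: In the first case, going from the gas phase to a conductor-like polarizable continuum model of acetonitrile at B3LYP-D3(BJ)/def2-SVP, in electronic energy, raises the barrier, counted from the reactant at its lowest located minimum, by 1.8 kcal/mol. In the second, going from the gas phase to the SMD (solvation model based on density) continuum model of acetonitrile at B3LYP-D3(BJ)/def2-SVP, in electronic energy, raises the barrier, counted from the reactant at its lowest located minimum, by 2.2 kcal/mol. In the third, going from the gas phase to a conductor-like polarizable continuum model of toluene at B3LYP-D3(BJ)/def2-SVP, in electronic energy, moves the barrier, counted from the reactant at its lowest located minimum, by 1.0 kcal/mol, which counts as about the same. In the fourth, going from the gas phase to the SMD (solvation model based on density) continuum model of toluene at B3LYP-D3(BJ)/def2-SVP, in electronic energy, moves the barrier, counted from the reactant at its lowest located minimum, by 1.0 kcal/mol, which counts as about the same.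

B: Where does the step lead?

A: The path ends with a -38.5 kcal/mol reaction energy in electronic energy between the minima at the two ends of the path at ωB97M-V/def2-TZVP//B3LYP-D3(BJ)/def2-SVP in the gas phase. The geometry's own level gives a -38.5 kcal/mol reaction energy in electronic energy between the minima at the two ends of the path at B3LYP-D3(BJ)/def2-SVP in the gas phase. The calculation also has a -39.3 kcal/mol reaction energy in electronic energy between the separate, relaxed molecules of the two sides at ωB97M-V/def2-TZVP//B3LYP-D3(BJ)/def2-SVP in the gas phase. The blind forecast of -40.0 kcal/mol for the reaction energy in electronic energy between the separate, relaxed molecules of the two sides at ωB97M-V/def2-TZVP//B3LYP-D3(BJ)/def2-SVP in the gas phase was 0.7 kcal/mol too low, which counts as a hit.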